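`Fc1ccc([C:2]#[N+:4][O-:6])cc1.CC(=O)[C:9]#[CH:8]`

A fluorophenyl group, its fluorine para to the point of attachment, sits on C2 of the nitrile oxide `Fc1ccc([C:2]#[N+:4][O-:6])cc1`, and an acetyl group sits on C9 of the terminal alkyne `CC(=O)[C:9]#[CH:8]`, whose other alkyne carbon, C8, bears one hydrogen. The reaction as drawn is `Fc1ccc([C:2]#[N+:4][O-:6])cc1.CC(=O)[C:9]#[CH:8]>>CC(=O)[c:9]1[o:6][n:4][c:2](-c2ccc(F)cc2)[cH:8]1`. The step drawn here, read from left to right, is a 1,3-dipolar cycloaddition of a nitrile oxide to an alkyne. In the nitrile oxide, the chain of C2, N4 and O6 has a triple bond between C2 and N4, a formal positive charge on N4 and a formal negative charge on O6. The alkyne contributes C8 and C9, joined by a triple bond; the acetyl group consists of a carbonyl carbon bonded directly to C9 and a methyl group on that carbonyl carbon. Two bonds form: C2-C8 joins the aryl-bearing carbon to the hydrogen-bearing alkyne end, and O6-C9 joins the oxygen to the acetyl-bearing alkyne end. C2-N4 drops to a double bond, and C8-C9 drops to a double bond. The product `CC(=O)[c:9]1[o:6][n:4][c:2](-c2ccc(F)cc2)[cH:8]1` is a five-membered ring in which O6 is bonded to N4 and C9, and C8 stands between C2 and C9; it carries no formal charge, and the hydrogen on C8 is the only ring hydrogen. As its zero a barrier has the separated molecules; a solvent model enters by single points alone, on the geometries optimised in the gas phase; the level is B3LYP-D3(BJ)/def2-SVP throughout, and the kind of energy is electronic. The barrier of this step is 7.1 kcal/mol in the gas phase, 7.9 kcal/mol in a conductor-like polarizable continuum model of toluene: the change of medium shifts the barrier by +0.8 kcal/mol. Among the steps counted for the class, 285 in all, the median shift of the barrier is +1.1 kcal/mol; eight of ten lie between +0.6 kcal/mol and +1.6 kcal/mol; this step, itself counted, lies within that span. Where a further step of this class comes in, add 1.1 kcal/mol to its barrier in the gas phase to estimate the one in the conductor-like model of toluene, in most cases within 0.5 kcal/mol (so far does the span reach from its median); the margin speaks of the shift alone and leaves open whether the continuum model is right. Taking this step as the case, 7.1 kcal/mol plus 1.1 kcal/mol is 8.2 kcal/mol; the barrier computed in the conductor-like model of toluene is 7.9 kcal/mol; the two lie 0.3 kcal/mol apart, inside the margin; with nothing added the gap would be 0.8 kcal/mol.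

How often such an estimate holds was counted on some computed cases of the class; for further cases it may hold less often.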